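A: Start with what is drawn. Both starting structures, `CO[C:8]1=[CH:6][C@H:1](C[Si](C)(C)C)[C:9]1=O` and `CO[C:8]1=[CH:6][C@@H:1](C[Si](C)(C)C)[C:9]1=O`, are four-membered rings with a carbonyl group and a ring double bond. C9 carries the carbonyl oxygen. C8, next to it, carries the methoxy group. C6 carries a single hydrogen, and C1 carries the trimethylsilylmethyl group.

B: And C1 is joined to the carbonyl carbon?

A: Yes, and that is the bond that goes. C9-C1 breaks. C9-C8 rises to a double bond, C6-C1 rises to a double bond, and C8-C6 drops to a single bond. C9 ends as the central carbon of a ketene, with the methoxy group one atom away on C8.

B: Those are the same bonds on both paths. Where is the fork?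

A: In the alkene that results. The two starting structures differ in the drawn configuration at C1, but they are simply mirror images, and either enantiomer can take either path. The Z-alkene path ends at `COC(=C=O)/C=C\C[Si](C)(C)C`, and the E-alkene path ends at `COC(=C=O)/C=C/C[Si](C)(C)C`.

B: What would one expect from the structures alone?

A: The forecaster reasoned that the ring opening would be conrotatory. It thought that the group on C1 would have to rotate outward on the E-alkene path and inward on the Z-alkene path. The forecaster argued that the carbon-silicon bond of that group would be a good donor, and that a donor on C1 should prefer outward rotation. It expected inward rotation to push the arm toward the forming ketene and the methoxy-bearing C8. The forecaster expected that the E-alkene path would have the lower barrier, and it guessed how wide the gap would be.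

B: The barriers, then.

A: Unless something else is named, an energy here is an electronic energy at ωB97M-V/def2-TZVP on geometries from B3LYP-D3(BJ)/def2-SVP in the gas phase, and a barrier is counted from the reactant at its lowest located minimum. The blind forecast that the E-alkene path would have the lower barrier holds: the barrier in electronic energy above the reactant at its lowest located minimum at ωB97M-V/def2-TZVP//B3LYP-D3(BJ)/def2-SVP in the gas phase on the Z-alkene path, 38.4 kcal/mol, is higher than that on the E-alkene path, 30.8 kcal/mol. On the width of the gap, the blind forecast of 6.0 kcal/mol for the gap by which the E-alkene path would lie below the other, both barriers taken in electronic energy above the reactant at its lowest located minimum at ωB97M-V/def2-TZVP//B3LYP-D3(BJ)/def2-SVP in the gas phase, came out 1.6 kcal/mol too small, which counts as a hit.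

B: What do the two transition states look like at the breaking bond?

A: By bond order is meant the Wiberg bond order in the IAO basis, at B3LYP-D3(BJ)/def2-SVP. The optimised Z-alkene structure shows C9-C1 measuring 2.22 Å at the Z-alkene transition state, and C9-C1 stands at 64% of its change in bond order. The Z-alkene transition state is late.

B: And the saddle point on the other path?

A: Here the calculation has C9-C1 measuring 2.18 Å at the E-alkene transition state, and C9-C1 stands at 59% of its change in bond order. The E-alkene transition state is central.

B: Put the two barriers side by side.

A: The E-alkene path is favoured over the Z-alkene path, of the paths computed. In numbers, the barrier in electronic energy above the reactant at its lowest located minimum at ωB97M-V/def2-TZVP//B3LYP-D3(BJ)/def2-SVP in the gas phase of the E-alkene path lies 7.6 kcal/mol below that of the Z-alkene path.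

B: How do the two breaking bonds compare directly?

A: C9-C1 at the E-alkene transition state, 2.18 Å, is shorter than that bond at the Z-alkene transition state, 2.22 Å.

B: And the energy of the whole step, from ring to ketene?

A: For the overall change, the reaction energy in electronic energy between the separate, relaxed molecules of the two sides at ωB97M-V/def2-TZVP//B3LYP-D3(BJ)/def2-SVP in the gas phase on the Z-alkene path, 12.4 kcal/mol, and that on the E-alkene path, 11.5 kcal/mol, are about the same.

B: One check remains: the barriers from the method used for the geometries.

A: The barrier in electronic energy above the reactant at its lowest located minimum at B3LYP-D3(BJ)/def2-SVP in the gas phase on the Z-alkene path, 34.5 kcal/mol, is higher than that on the E-alkene path, 27.1 kcal/mol.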